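Student: In `FC(F)(F)[C:4]#[CH:9].N#CCO[BH:6]OCC#N>>N#CCO[B:6](OCC#N)/[CH:9]=[CH:4]/C(F)(F)F`, what has to happen to the bonds, and how high is the climb?

Tutor: The bonds come straight from the drawing: C9-B6 forms, C4-H6 forms and B6-H6 breaks, while C9-C4 drops to a double bond. The step drawn here, read from left to right, is a hydroboration of an alkyne by a free monomeric borane, boron and hydrogen adding to one side over four centres. Partner A is `[CH:9]#[C:4]C(F)(F)F`, which bears C4 and C9, and partner B is `N#CCO[BH:6]OCC#N`, which bears H6 and B6. The trifluoromethyl group stands on C4, and C9 carries one hydrogen of its own. B6 bears H6 and two oxygens, each leading on to a cyano group. Three questions are open now. What do the forming and breaking bonds look like at the transition state, which partner gives up electrons, and what does it cost to bend each partner into shape?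

Take the geometry to begin with. The optimised structure has C9-B6 at 1.80 Å and C4-H6 at 1.66 Å and B6-H6 at 1.27 Å at the transition state, and it is a saddle point with a single imaginary frequency of 666i cm-1. At the ends of the path stand a B6-H6 distance of 1.20 Å at the reactant end of the path, a C9-B6 distance of 1.56 Å at the product end of the path and a C4-H6 distance of 1.09 Å.

How far has each bond come? To put a measure on that, by bond order is meant the Wiberg bond order in the IAO basis, by charge the IAO charge, at B3LYP-D3(BJ)/def2-SVP. C9-B6 has covered 52% of the way to its product bond order at the transition state, C4-H6 has covered 19% of the way to its product bond order, and B6-H6 has covered 31% of the way to its product bond order. At the transition state, C9-B6 is further along than C4-H6, and C9-B6 is further along than B6-H6 at the transition state. Where does the saddle point lie between the two ends? The three forming and breaking bonds have made 34% of their change in bond order on average at the transition state, and the saddle point is early. Along the path the bonds change in one stage.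

Now the electrons, and the direction in which they move. Partner A has given up 0.18 e of charge at the transition state, and partner B has taken up 0.18 e of charge at the transition state. Look also at the atom that carries the trifluoromethyl group: the calculation has C4 with a charge of -0.11 e at the reactant end of the path and C4 with a charge of 0.03 e at the transition state. The orbitals speak to the same question: the gap from the HOMO of partner A to the LUMO of partner B at B3LYP-D3(BJ)/def2-SVP, 8.4 eV, is smaller than the gap from the HOMO of partner B to the LUMO of partner A at B3LYP-D3(BJ)/def2-SVP, 8.9 eV.

For the energies, the level is ωB97M-V/def2-TZVP//B3LYP-D3(BJ)/def2-SVP in the gas phase, the energies are given in electronic energy and a barrier is counted from the separated molecules, unless something else is named. What does the bending cost? The electronic distortion energy of partner B at B3LYP-D3(BJ)/def2-SVP in the gas phase, 26.4 kcal/mol, is larger than that of partner A, 8.7 kcal/mol. The 8.7 kcal/mol of electronic energy to distort partner A, the 26.4 kcal/mol of electronic energy to distort partner B and the electronic interaction energy of -9.9 kcal/mol between them add up to the barrier of 25.2 kcal/mol in electronic energy above the separated molecules at B3LYP-D3(BJ)/def2-SVP in the gas phase.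

So how high is the barrier for your step? The climb comes out as a barrier of 28.0 kcal/mol at ωB97M-V/def2-TZVP//B3LYP-D3(BJ)/def2-SVP in the gas phase, in electronic energy, above the separated molecules. And where does the step end? The calculation puts that end at a -56.1 kcal/mol reaction energy at ωB97M-V/def2-TZVP//B3LYP-D3(BJ)/def2-SVP in the gas phase, in electronic energy, between the separate, relaxed molecules of the two sides.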